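`[CH2:3]=[NH+:9][CH2-:6].Brc1ccc(C[C:2]#[CH:4])cc1`

This discussion treats one case and keeps to what that case shows. The reacting atoms form a ring of five atoms, C3, N9, C6, C2 and C4, in the step `[CH2:3]=[NH+:9][CH2-:6].Brc1ccc(C[C:2]#[CH:4])cc1>>Brc1ccc(C[C:2]2=[CH:4][CH2:3][NH:9][CH2:6]2)cc1`. The step drawn here, read from left to right, is a 1,3-dipolar cycloaddition of an azomethine ylide to an alkyne.

One partner, `[CH2:3]=[NH+:9][CH2-:6]`, supplies C3, N9 and C6: a chain of three atoms with a formal positive charge on N9 and a formal negative charge on C6. The other partner, `[CH:4]#[C:2]Cc1ccc(Br)cc1`, supplies C2 and C4, the two carbons of its triple bond; C2 carries the methylene link to the bromophenyl ring, and C4 carries a hydrogen. The structures as drawn fix what must change. In `Brc1ccc(C[C:2]2=[CH:4][CH2:3][NH:9][CH2:6]2)cc1` two new bonds stand, C3-C4 and C6-C2, and no atom carries a formal charge. Reading round that ring, N9 stands between C3 and C6, C6 is bonded to C2, C2 to C4, and C4 to C3. C3-N9 is drawn double on the left and single on the right. C4-C2 is drawn triple on the left and double on the right. The bromophenyl ring and its methylene link stand unchanged on both sides of the drawing.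

What the drawing leaves open goes to the calculation, and two conventions apply to all that comes next. Unless the sentence names something else, read every energy as electronic energy at B3LYP-D3(BJ)/def2-SVP in the gas phase and every barrier as measured from the complex of the two partners. Bond orders are Wiberg bond orders in the IAO basis.

Where on the path does the transition state lie? The transition state comes at 30% of the stretch of the path in which the bonds change. The bonds to look at there are C3-C4 and C6-C2: once 30% of the stretch of the path in which the bonds change lies behind, the electronic energy at B3LYP-D3(BJ)/def2-SVP in the gas phase has come to 6.6 kcal/mol above the complex of the two partners; C3-C4 measures 2.51 Å (bond order 0.21), C6-C2 measures 2.50 Å (0.20).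

How high is the barrier? Here the calculation finds a barrier that comes to 6.6 kcal/mol in electronic energy above the complex of the two partners at B3LYP-D3(BJ)/def2-SVP in the gas phase. Beside it stands a barrier that comes to 7.2 kcal/mol in electronic energy above the complex of the two partners at ωB97M-V/def2-TZVP//B3LYP-D3(BJ)/def2-SVP in the gas phase.

How far have the two forming bonds come at the transition state? At the transition state the two forming bonds stand, on average, at 20% of their change in bond order; under 40% counts as early and over 60% as late, so it is early; the per cent of the stretch measures something else, the place on the way. Does one of them stand ahead of the other at that point? C3-C4 and C6-C2 are about equally far along at the transition state. And along the path, do C3-C4 and C6-C2 change together or one after the other? Along the path C3-C4 and C6-C2 change together. Along the path the bonds change in one stage.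

Then C3, C4, C6 and C2 come up once again: once 76% of the stretch of the path in which the bonds change lies behind, the electronic energy at B3LYP-D3(BJ)/def2-SVP in the gas phase has come to 29.8 kcal/mol below the complex of the two partners; C3-C4 measures 1.95 Å (bond order 0.80), C6-C2 measures 1.89 Å (0.80). The point at 76% of that stretch is not the path's end: its energy stands 46.0 kcal/mol above the minimum at the product end of the path. The calculation gives a reaction energy of -75.8 kcal/mol in electronic energy between the minima at the two ends of the path at B3LYP-D3(BJ)/def2-SVP in the gas phase.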